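`COC(=O)[C:9]1=[C:4](C(C)(C)C)[CH2:3][C:5](=[O:2])[CH2:6]1`

Start with what the drawing gives you. C4 carries the tert-butyl group and C9 carries the methyl ester group, and these two carbons share a double bond. C3 hangs on C4, C6 hangs on C9, and both of these methylene carbons are bonded to the carbonyl carbon C5, which bears O2. Count the ring and you get five members. Here is the step as drawn: `COC(=O)[C:9]1=[C:4](C(C)(C)C)[CH2:3][C:5](=[O:2])[CH2:6]1>>COC(=O)[C:9]([C:4](C(C)(C)C)=[CH2:3])=[CH2:6].[C-:5]#[O+:2]`. The step drawn here, read from left to right, is a cheletropic loss of carbon monoxide from a cyclic ketone to a diene.

Which bonds change? C3-C5 and C6-C5 both break, so C5 leaves with O2. C4-C9 drops to a single bond, while C3-C4 and C9-C6 each rise to a double bond and C5-O2 rises to a triple bond.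

What would you forecast from these structures alone? The forecaster reasoned that the two cleavages would be coupled in one cyclic reorganisation of electrons, so the path should have a single transition state and no intermediate. The forecaster reasoned that breaking two carbon-carbon bonds at once would make the barrier intrinsically high. It expected the neighbouring tert-butyl and ester groups to lower that barrier somewhat, since the diene could twist as the ring opened. The forecaster expected C3-C5 to stretch ahead of C6-C5, since the tert-butyl group on C4 would press against C3. The forecaster judged that both bonds would have to stretch before the diene conjugation could form, and that the transition state should lie around the middle of the path.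

Now let the reaction run, and first fix the terms. The level is B3LYP-D3(BJ)/def2-SVP in the gas phase and the energies are given in electronic energy, unless something else is named; a barrier is counted from the minimum at the reactant end of the path. By bond order is meant the Wiberg bond order in the IAO basis, by charge the IAO charge.

Keep your eye on C3-C5 and C6-C5: 25% into the stretch of the path in which the bonds change, the electronic energy at B3LYP-D3(BJ)/def2-SVP in the gas phase stands at 39.9 kcal/mol above the minimum at the reactant end of the path; C3-C5 is 1.88 Å long (bond order 0.72), C6-C5 is 1.72 Å long (0.83).

Where does the transition state lie? The transition state lies at 53% of the stretch of the path in which the bonds change. On its position, the blind forecast that the transition state would be central holds: judged by how far the bond changes have come, the transition state is central.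

How high is it? The calculation gives a barrier in electronic energy above the minimum at the reactant end of the path at B3LYP-D3(BJ)/def2-SVP in the gas phase that comes to 57.9 kcal/mol. Beside it stands a barrier in electronic energy above the minimum at the reactant end of the path at ωB97M-V/def2-TZVP//B3LYP-D3(BJ)/def2-SVP in the gas phase that comes to 58.7 kcal/mol. The blind forecast of 45.0 kcal/mol for the barrier in electronic energy above the minimum at the reactant end of the path at B3LYP-D3(BJ)/def2-SVP in the gas phase came out 12.9 kcal/mol too low.

Do C3-C5 and C6-C5 change together or one after the other? C3-C5 is half changed at 45% of the stretch of the path in which the bonds change; C6-C5 is half changed at 50% of that stretch. The blind forecast that C3-C5 would change before C6-C5 along the path has the numbers leaning in its favour: they put C3-C5 ahead, though not by enough on every measure for a firm call. The forecast that the path would run in one stage holds: the path runs in one stage.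

Go back to C3-C5 and C6-C5 once more: 99% into the stretch of the path in which the bonds change, the electronic energy at B3LYP-D3(BJ)/def2-SVP in the gas phase stands at 43.3 kcal/mol above the minimum at the reactant end of the path; C3-C5 is 2.72 Å long (bond order 0.05), C6-C5 is 2.66 Å long (0.05). At 99% of that stretch the path is not yet at its end: the energy there lies 10.9 kcal/mol above the minimum at the product end of the path. For the step as a whole there is a reaction energy of 32.4 kcal/mol in electronic energy between the minima at the two ends of the path at B3LYP-D3(BJ)/def2-SVP in the gas phase. With the geometries unchanged, a better level, ωB97M-V/def2-TZVP, gives this step a reaction energy of +26.6 kcal/mol.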